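`[Au+:3]<-1(<-[P:4](c2ccccc2)(C)C)<-[CH:2]#[C:6]1CN[C:5]([C@H]1CSC(c2cc3c(cccc3)cc2O)=N1)=[O:1]`

My organic partner is a propargyl amide, held on Au3 by its terminal alkyne, C2 and C6. I draw the step: `[Au+:3]<-1(<-[P:4](c2ccccc2)(C)C)<-[CH:2]#[C:6]1CN[C:5]([C@H]1CSC(c2cc3c(cccc3)cc2O)=N1)=[O:1]>>[Au:3](<-[P:4](C)(C)c1ccccc1)/[CH:2]=[C:6]1\C[NH+]=[C:5]([O:1]1)[C@H]1CSC(=N1)c1cc2c(cc1O)cccc2`. The amide carbon C5 carries O1 and a thiazoline ring, and that ring carries a hydroxynaphthyl group. What else sits on the metal? At the start Au3 bears dimethylphenylphosphine. The step is the closure of a five-membered ring by an amide oxygen on a gold-bound alkyne. By the drawing, C6-O1 forms while Au3-C6 breaks. The neural network potential OrbMol v2 produced both energies and geometries. The whole is a singly charged cation, treated without a counterion.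

The forecaster saw the drawing, the kind of step, the method and a note on the starting form, but no number. It took the phosphine for a fairly strong donor that gave moderate activation of the alkyne and left the attack uncrowded, with O1 coming in anti to the metal and the tether holding the reacting groups away from it. It read C6 as the internal alkyne carbon, with gold slipping toward terminal C2 as a vinyl sigma bond took shape. The amide oxygen looked like a good nucleophile on an easy closure, a little bent by the short tether, and the forecaster settled on a low barrier. It reasoned that the charge only moved from the gold-alkyne unit to a protonated oxazoline, so the bare cation paid little for it. It judged the trade of a carbon-carbon pi bond for a carbon-oxygen sigma bond and a strong gold-vinyl bond clearly downhill, even against altered amide resonance and new ring strain, and it reasoned that the newly charged nitrogen-hydrogen group might gain a helpful contact with the thiazoline nitrogen. From an exothermic step with a low barrier it drew an early-to-middle saddle point, with C6-O1 still long and Au3-C6 well stretched.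

Now the geometry. How far has O1 come? C6-O1 is 1.90 Å at the transition state and 1.49 Å in the second minimum. At the transition state Au3-C6 is 2.87 Å; it is 2.34 Å in the first minimum and 3.04 Å in the second minimum. Au3-C2 passes from 2.25 Å through 2.10 Å in the transition state to 2.06 Å. At the saddle point C2-C6 reads 1.26 Å; it is 1.22 Å in the first minimum and 1.31 Å in the second minimum. The angle Au3-C2-C6 is 79° in the first minimum, 115° at the saddle and 128° in the second minimum. OrbMol v2 aims to copy ωB97M-V/def2-TZVPD; a small network taught at that level on like steps corrected the electronic energies. O1-C5 is 1.21 Å in the first minimum, 1.25 Å in the transition state and 1.29 Å in the second minimum. Gas-phase electronic energy is meant, counted from the starting minimum, where nothing else is named. The climb costs a 15.3 kcal/mol barrier in electronic energy. The path started from a single starting conformer. Beside it stands a barrier that comes to 15.7 kcal/mol in free energy (298 K, one atmosphere, low modes treated after Grimme). The correction enters the electronic energy only, and the thermal terms are the potential's own. Counted from the start, the final form is 8.9 kcal/mol higher in electronic energy. In free energy at 298 K, the end minus the start is 10.1 kcal/mol.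

How did the forecast do? On the barrier in electronic energy the forecaster gave 9.0 kcal/mol, which is 6.3 kcal/mol too low. For end minus start in electronic energy the forecast was -14.0 kcal/mol, 22.9 kcal/mol too low. The guess of 2.15 Å for C6-O1 at the saddle point lay 0.25 Å too long. The guess for Au3-C6 in the transition state, 2.65 Å, ended up 0.22 Å too short.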